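`[N-:9]=[N+:2]=[O:4].CC(=O)c1ccc([C:6]#[C:8]C)cc1`

Start with the alkyne: C6 carries a benzene ring with an acetyl group para to the triple bond, and C8 carries a methyl group. The other partner is a chain of three atoms, N9, N2 and O4, with the formal negative charge on N9 and the formal positive charge on N2. The step as drawn is `[N-:9]=[N+:2]=[O:4].CC(=O)c1ccc([C:6]#[C:8]C)cc1>>CC(=O)c1ccc(-[c:6]2[o:4][n:2][n:9][c:8]2C)cc1`. The step drawn here, read from left to right, is a 1,3-dipolar cycloaddition of nitrous oxide to an alkyne. Two bonds form, O4-C6 and N9-C8, and they close a five-membered ring of O4, N2, N9, C8 and C6.

The forecaster reasoned that this three-atom partner is a poor one. It reasoned that two electronegative ends would leave its frontier orbitals poorly matched to the alkyne. The forecaster expected the partner to pay heavily for bending out of its linear shape, and the alkyne should also have to bend its substituents back. The forecaster thought the substituents on both alkyne carbons would add to the barrier. The forecaster reasoned that the acetyl group would help only slightly by pulling electron density out of the triple bond. The forecaster judged that giving up a carbon-carbon pi bond and one pi bond of the partner for two new sigma bonds should pay off strongly. It expected the weak oxygen-nitrogen bond of the ring and the lost nitrogen-nitrogen bonding of the partner to trim that gain.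

What does the calculation say about the height of the climb? Unless the sentence names something else, read every energy as electronic energy at ωB97M-V/def2-TZVP on geometries from B3LYP-D3(BJ)/def2-SVP in the gas phase and every barrier as measured from the complex of the two partners. The calculation gives a barrier that comes to 33.1 kcal/mol above the complex of the two partners, in electronic energy at ωB97M-V/def2-TZVP//B3LYP-D3(BJ)/def2-SVP in the gas phase. As for the height of that climb, the blind forecast of 31.0 kcal/mol for the barrier in electronic energy above the complex of the two partners at ωB97M-V/def2-TZVP//B3LYP-D3(BJ)/def2-SVP in the gas phase was 2.1 kcal/mol too low.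

That figure is still the bare electronic energy. Zero-point energy is the vibrational energy that a molecule keeps even at absolute zero. With that term in place, the saddle point has a barrier that comes to 33.1 kcal/mol above the complex of the two partners, in electronic energy with zero-point energy at ωB97M-V/def2-TZVP//B3LYP-D3(BJ)/def2-SVP in the gas phase. Going from electronic energy to electronic energy with zero-point energy at B3LYP-D3(BJ)/def2-SVP in the gas phase moves the barrier, counted from the complex of the two partners, by 0.0 kcal/mol: the two values count as about the same. Enthalpy is the next kind of energy, with a barrier that comes to 32.0 kcal/mol above the complex of the two partners, in enthalpy at ωB97M-V/def2-TZVP//B3LYP-D3(BJ)/def2-SVP in the gas phase. Harmonic free energy then gives a barrier that comes to 36.5 kcal/mol above the complex of the two partners, in free energy (harmonic, 1 atm) at ωB97M-V/def2-TZVP//B3LYP-D3(BJ)/def2-SVP in the gas phase. Alongside it, going from electronic energy to free energy (harmonic, 1 atm) at B3LYP-D3(BJ)/def2-SVP in the gas phase raises the barrier, counted from the complex of the two partners, by 3.4 kcal/mol. Grimme's treatment of the low modes gives a barrier that comes to 34.9 kcal/mol above the complex of the two partners, in free energy (low modes after Grimme, 1 atm) at ωB97M-V/def2-TZVP//B3LYP-D3(BJ)/def2-SVP in the gas phase. Going from electronic energy to free energy (low modes after Grimme, 1 atm) at B3LYP-D3(BJ)/def2-SVP in the gas phase raises the barrier, counted from the complex of the two partners, by 1.8 kcal/mol. The standard state comes at the end of the list: the harmonic treatment has a barrier that comes to 36.5 kcal/mol above the complex of the two partners, in free energy (harmonic, 1 M) at ωB97M-V/def2-TZVP//B3LYP-D3(BJ)/def2-SVP in the gas phase, and the low-mode treatment has a barrier that comes to 34.9 kcal/mol above the complex of the two partners, in free energy (low modes after Grimme, 1 M) at ωB97M-V/def2-TZVP//B3LYP-D3(BJ)/def2-SVP in the gas phase.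

That leaves the ring at the end of the path. The step has a reaction energy of -38.9 kcal/mol between the minima at the two ends of the path, in electronic energy at B3LYP-D3(BJ)/def2-SVP in the gas phase. It also has a reaction energy of -41.2 kcal/mol between the minima at the two ends of the path, in electronic energy at ωB97M-V/def2-TZVP//B3LYP-D3(BJ)/def2-SVP in the gas phase. The blind forecast of -32.0 kcal/mol for the reaction energy in electronic energy between the minima at the two ends of the path at ωB97M-V/def2-TZVP//B3LYP-D3(BJ)/def2-SVP in the gas phase was 9.2 kcal/mol too high.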